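Read as drawn, `CC(C)/[CH:8]=[S+:5]/[O-:1].C[C:2](C)=[CH:4]C=O>>CC(C)[C@@H:8]1[S:5][O:1][C:2](C)(C)[C@@H:4]1C=O` places an isopropyl group and one hydrogen on C8, which is double-bonded to S5, and S5 carries a positive formal charge and is joined to the negatively charged O1. In the other partner, C2 bears two methyl groups, while C4 bears one hydrogen and the aldehyde group. The new bonds are C8-C4 and O1-C2, and C8-S5 and C4-C2 each drop to a single bond. The product is a ring of five atoms: C8, S5, O1, C2 and C4. The step drawn here, read from left to right, is a 1,3-dipolar cycloaddition of a sulfine (a thiocarbonyl oxide) to an alkene. The transition state treated here is endo, with the aldehyde's carbonyl group s-trans to the reacting C4-C2 double bond.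

From the structures, the sulfine should act as a dipole with C8 and O1 as its ends. The forecaster reasoned that the aldehyde group withdraws density from C4, and so mistook C4 for the alkene's electrophilic end, which is really the β carbon, C2. On that premise, C8 should attack C4 as the nucleophilic end, and O1 should close onto C2. The forecaster judged the partners moderately matched. The forecaster expected the two methyl groups on C2 to push the barrier up. The isopropyl group on C8 was thought to add further pressure. The forecaster reasoned that two pi bonds trade for two sigma bonds over the whole step. It thought the weak sulfur-oxygen link in the new ring would hold back the gain. The forecaster expected a clearly downhill step, but it expected no dramatic release of energy.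

How high is the barrier of this saddle point? Unless something else is named, an energy here is an electronic energy at ωB97M-V/def2-TZVP on geometries from B3LYP-D3(BJ)/def2-SVP in the gas phase, and a barrier is counted from the separated molecules. The calculation gives a barrier of 13.3 kcal/mol in electronic energy above the separated molecules at ωB97M-V/def2-TZVP//B3LYP-D3(BJ)/def2-SVP in the gas phase. The blind forecast of 21.0 kcal/mol for the barrier in electronic energy above the separated molecules at ωB97M-V/def2-TZVP//B3LYP-D3(BJ)/def2-SVP in the gas phase came out 7.7 kcal/mol too high.

Zero-point energy is the vibrational energy that a molecule keeps even at absolute zero. With that term included, the saddle point stands at a barrier of 14.8 kcal/mol in electronic energy with zero-point energy above the separated molecules at ωB97M-V/def2-TZVP//B3LYP-D3(BJ)/def2-SVP in the gas phase. Next comes a barrier of 14.0 kcal/mol in enthalpy above the separated molecules at ωB97M-V/def2-TZVP//B3LYP-D3(BJ)/def2-SVP in the gas phase. Free energy brings a barrier of 29.0 kcal/mol in free energy (harmonic, 1 atm) above the separated molecules at ωB97M-V/def2-TZVP//B3LYP-D3(BJ)/def2-SVP in the gas phase. Treating the low modes after Grimme yields a barrier of 29.3 kcal/mol in free energy (low modes after Grimme, 1 atm) above the separated molecules at ωB97M-V/def2-TZVP//B3LYP-D3(BJ)/def2-SVP in the gas phase. The change of standard state leads to a barrier of 27.1 kcal/mol in free energy (harmonic, 1 M) above the separated molecules at ωB97M-V/def2-TZVP//B3LYP-D3(BJ)/def2-SVP in the gas phase. Its counterpart for the Grimme treatment is a barrier of 27.5 kcal/mol in free energy (low modes after Grimme, 1 M) above the separated molecules at ωB97M-V/def2-TZVP//B3LYP-D3(BJ)/def2-SVP in the gas phase.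

The level of theory comes next, and with the saddle point and the minima on both sides kept as optimised at B3LYP-D3(BJ)/def2-SVP, the barrier in electronic energy above the separated molecules in the gas phase comes to 3.0 kcal/mol at B3LYP-D3(BJ)/def2-SVP, 15.6 kcal/mol at B3LYP/6-31G(d), 12.1 kcal/mol at B3LYP-D3(BJ)/def2-TZVP, 2.8 kcal/mol at PBE0-D3(BJ)/def2-SVP and 13.3 kcal/mol at ωB97M-V/def2-TZVP. Level by level, set against B3LYP-D3(BJ)/def2-SVP, B3LYP/6-31G(d)//B3LYP-D3(BJ)/def2-SVP raises the barrier, counted from the separated molecules, by 12.6 kcal/mol, both in electronic energy in the gas phase. In the same comparison, set against B3LYP-D3(BJ)/def2-SVP, B3LYP-D3(BJ)/def2-TZVP//B3LYP-D3(BJ)/def2-SVP raises the barrier, counted from the separated molecules, by 9.1 kcal/mol, both in electronic energy in the gas phase. Finally, set against B3LYP-D3(BJ)/def2-SVP, PBE0-D3(BJ)/def2-SVP//B3LYP-D3(BJ)/def2-SVP moves the barrier, counted from the separated molecules, by 0.3 kcal/mol, which counts as about the same, both in electronic energy in the gas phase.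

Where does the step lead? The path has a reaction energy of -21.6 kcal/mol in electronic energy between the minima at the two ends of the path at ωB97M-V/def2-TZVP//B3LYP-D3(BJ)/def2-SVP in the gas phase. It also shows a reaction energy of -23.9 kcal/mol in electronic energy between the minima at the two ends of the path at B3LYP-D3(BJ)/def2-SVP in the gas phase. The step has a reaction energy of -34.8 kcal/mol in electronic energy between the separate, relaxed molecules of the two sides at ωB97M-V/def2-TZVP//B3LYP-D3(BJ)/def2-SVP in the gas phase. The blind forecast of -20.0 kcal/mol for the reaction energy in electronic energy between the separate, relaxed molecules of the two sides at ωB97M-V/def2-TZVP//B3LYP-D3(BJ)/def2-SVP in the gas phase came out 14.8 kcal/mol too high.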